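Student: If somebody sees only the drawn structures of this rearrangement, how close can they come to the barrier and to the shape of the transition state?

Let us begin with what the forecaster could see, and what not. It had the reaction `O=C/[CH:9]=[CH:7]/[O:8][CH2:3][CH:5]=[CH2:6]>>O=C[C@H:9]([CH2:6][CH:5]=[CH2:3])[CH:7]=[O:8]`, the list of bonds that change, and the shape asked for: the reacting atoms form a ring of six atoms, in a boat, with the aldehyde s-trans. It had no energy, no distance and no bond order from any calculation.

Read the drawing yourself. In the reactant `O=C/[CH:9]=[CH:7]/[O:8][CH2:3][CH:5]=[CH2:6]` the oxygen O8 links the allyl carbon C3 to the alkene carbon C7, and C9 carries an aldehyde group. On the way to `O=C[C@H:9]([CH2:6][CH:5]=[CH2:3])[CH:7]=[O:8]` C9-C6 forms and O8-C3 breaks. C7-O8 rises to a double bond, and C3-C5 rises to a double bond as well. C9-C7 drops to a single bond, and C5-C6 drops to a single bond. The product has two aldehyde groups on C9 and a new allyl chain.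

Now the reasoning. The forecaster pictured a single cyclic transition state with no intermediate. It reasoned that the oxygen-bearing fragment would take on negative charge and the allyl fragment positive charge. The forecaster thought that the aldehyde on C9 would steady that negative charge, so the barrier should come out somewhat below that of an unsubstituted parent. The forecaster argued that a boat should cost more than the corresponding chair, and it reasoned that this penalty should be added to its estimate for the chair. For the geometry it expected a long forming bond and a breaking bond stretched beyond its normal length. The forecaster judged that making and breaking would both be partial and comparably advanced, so the transition state should be central.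

Then the calculation, and geometry comes before energy. Take the new carbon-carbon bond as the starting question: how wide is the gap at the saddle point? The optimised structure has C9-C6 measuring 2.42 Å at the transition state, against C9-C6 measuring 1.54 Å at the product end of the path. The blind forecast of 2.30 Å for C9-C6 at the transition state was 0.12 Å too short, which counts as a hit. The bond to oxygen is the other distance that was asked about. It starts with O8-C3 measuring 1.43 Å at the reactant end of the path, and the saddle point shows O8-C3 measuring 2.05 Å at the transition state. On this distance, the forecast of 2.00 Å for O8-C3 was 0.05 Å too short, which counts as a hit.

Distances tell only part of how far each bond has come, and bond orders tell the rest. A word on definitions: bond orders are Wiberg bond orders in the IAO basis and charges are IAO charges, at B3LYP-D3(BJ)/def2-SVP. By that count the saddle point carries a C9-C6 bond order of 0.27 at the transition state and an O8-C3 bond order of 0.33. Turned into progress, C9-C6 has covered 27% of the way to its product bond order, while O8-C3 has covered 65% of the way to its product bond order. Breaking is thus further along than making, against the forecaster's guess that the two would be comparably advanced. The four bonds of the ring that only change their order stand between single and double: the calculation finds a C7-O8 bond order of 1.51 and a C3-C5 bond order of 1.44, then a C9-C7 bond order of 1.38 and a C5-C6 bond order of 1.52. As for the path as a whole, the path has a single stage. For the two bonds that form and break, on average the two forming and breaking bonds stand at 46% of their change in bond order at the transition state. Where the saddle point lies between the two ends is the next question: the blind forecast that the transition state would be central holds: the transition state is central.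

Last comes the energy, and here a convention is needed: unless something else is named, an energy here is an electronic energy at ωB97M-V/def2-TZVP on geometries from B3LYP-D3(BJ)/def2-SVP in the gas phase, and a barrier is counted from the reactant at its lowest located minimum. The rearrangement as a whole has a -10.4 kcal/mol reaction energy in electronic energy between the separate, relaxed molecules of the two sides at ωB97M-V/def2-TZVP//B3LYP-D3(BJ)/def2-SVP in the gas phase. You may ask how much the height of the climb depends on the functional. Two other functionals on the same structures return a 32.0 kcal/mol barrier in electronic energy above the reactant at its lowest located minimum at B3LYP-D3(BJ)/def2-SVP in the gas phase and a 39.4 kcal/mol barrier in electronic energy above the reactant at its lowest located minimum at M06-2X/def2-TZVP//B3LYP-D3(BJ)/def2-SVP in the gas phase. The value to set against the estimate is a 37.7 kcal/mol barrier in electronic energy above the reactant at its lowest located minimum at ωB97M-V/def2-TZVP//B3LYP-D3(BJ)/def2-SVP in the gas phase. The blind forecast of 33.0 kcal/mol for the barrier in electronic energy above the reactant at its lowest located minimum at ωB97M-V/def2-TZVP//B3LYP-D3(BJ)/def2-SVP in the gas phase was 4.7 kcal/mol too low.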